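Start with what sits on and next to the reacting atoms in the drawing: `C[S@@:1]([CH2:8][CH3:2])=[N:4]C(=O)c1ccc(C(F)(F)F)cc1>>[CH2:2]=[CH2:8].C[S:1][NH:4]C(=O)c1ccc(C(F)(F)F)cc1`. The step drawn here, read from left to right, is a syn elimination of a sulfilimine over five centres, the nitrogen taking the beta hydrogen, giving an alkene and a sulfenamide.

The reactant is one molecule, and S1 is its centre: it carries a methyl group, an ethyl group bonded through C8, and N4, with the sulfur-nitrogen bond drawn double. The drawing gives S1 a defined configuration. C8 is the methylene carbon on sulfur, and C2 is the methyl end of the ethyl group, with H2 as one of its three hydrogens. N4 has one further substituent, an acyl group. Its carbonyl carbon is bonded to a benzene ring, and that ring has a trifluoromethyl group para to the carbonyl carbon. N4 bears no hydrogen in the reactant.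

Two molecules stand on the right. One is ethene, made of C2 and C8. The other is the sulfenamide, where S1 is bonded to its methyl group and to N4, and N4 is bonded to S1, the acyl group and the former H2.

H2 passes from C2 to N4: the H2-C2 bond breaks and the H2-N4 bond forms. The C8-S1 bond breaks, which takes the ethyl group off sulfur. C2-C8 rises to a double bond. The sulfur-nitrogen bond, drawn double on the left, is drawn single on the right. S1 has three neighbours in the reactant and two in the product, and N4 has two and three.

As its zero a barrier has the reactant at its lowest located minimum; the structures are the gas-phase ones throughout, and a solvent model is laid on them in single-point calculations; the level is B3LYP-D3(BJ)/def2-SVP throughout, and the kind of energy is electronic. The barrier of this step is 27.5 kcal/mol in the gas phase, 27.7 kcal/mol in a conductor-like polarizable continuum model of toluene, and the shift is +0.2 kcal/mol. Across the 75 steps counted in this class, this change of medium moves the barrier by +1.7 kcal/mol in the median; +0.7 kcal/mol to +2.5 kcal/mol covers eight of ten steps; this step belongs to those counted and lies below that span. For a further step that belongs to this class, the barrier in the gas phase plus 1.7 kcal/mol serves as the estimate of the one in the conductor-like model of toluene, the margin being 1.0 kcal/mol, the farthest that the span runs from its median; the margin takes up the spread of the shift: how near a continuum model comes to a real solvent is another matter; with 1.0 kcal/mol of margin on 1.7 kcal/mol, eight cases of ten share the sign of the shift, while its size runs from +0.7 kcal/mol to +2.5 kcal/mol. For the step at hand, 27.5 kcal/mol plus 1.7 kcal/mol gives 29.2 kcal/mol, while the conductor-like model of toluene gives 27.7 kcal/mol; the two lie 1.5 kcal/mol apart, outside the margin; with nothing added the gap would be 0.2 kcal/mol: on this step the rule does worse than leaving the barrier as it is. With the geometries unchanged, a better level, ωB97M-V/def2-TZVP, gives this step a gas-phase barrier of 37.2 kcal/mol.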